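Notes to self on the carboxyl shift in `NC(N)=NC(=O)C(=O)O`, going to `NC(N)(N=C=O)C(=O)O`. The labelled reaction is `N[C:4](=[N:1][C:5](=[O:2])[C:9](=O)O)[NH2:7]>>N[C:4]([N:1]=[C:5]=[O:2])([C:9](=O)O)[NH2:7]`.

On seeing the structures, the forecaster thought of a migration: the carboxyl carbon C9 would hop from one carbon to another across the nitrogen N1. What the drawings alone say is this. C9-C5 breaks and C9-C4 forms. C5-N1 rises to a double bond, and C4-N1 drops to a single bond. That leaves N1, C5 and O2 as the isocyanate group of the product, and C4 as a saturated carbon carrying two amino groups, the carboxyl group and N1.

The forecaster pictured a four-membered arrangement of C4, N1, C5 and C9 at the saddle point, and it reasoned that C9 would bridge the two carbons there. It argued that the carboxyl carbon should be a poor migrating group. It also thought that the lone pair on N1 could give no help, since the four-centre geometry would force poor overlap. The forecaster judged that the reactant would give up its conjugation between the amidine part and the acyl group, and it reasoned that the new isocyanate would not make up for this. From these points it expected the barrier of a very slow thermal process.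

On the look of the transition state, the forecaster reasoned that a product of this kind should pull the saddle point toward itself, so it expected a late transition state. It expected the forming bond to be fairly short already. It thought that the breaking bond would be stretched to a like or slightly greater distance, since the ring should keep C9 almost symmetrically between C4 and C5.

Now the calculation, geometry before energy. For reference, the optimised reactant has C9-C5 measuring 1.58 Å at the reactant end of the path, and the new bond ends up as C9-C4 measuring 1.57 Å at the product end of the path. The saddle point has C9-C4 measuring 2.33 Å at the transition state. For this forming contact, the forecast of 1.98 Å for C9-C4 came out 0.35 Å too short. The bond being given up appears as C9-C5 measuring 2.56 Å. The forecast of 2.05 Å for C9-C5 came out 0.51 Å too short.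

Next question: how far has each bond come by then? A convention to note for later: bond orders are Wiberg bond orders in the IAO basis and charges are IAO charges, at B3LYP-D3(BJ)/def2-SVP. The computed values are C9-C4 with a bond order of 0.26 at the transition state and C9-C5 with a bond order of 0.12. In terms of progress, C9-C4 stands at 30% of its change in bond order, and C9-C5 stands at 87% of its change in bond order. Averaging over both, the two forming and breaking bonds have made 58% of their change in bond order on average. Regarding where the saddle point sits along the path: the blind forecast that the transition state would be late does not hold: the transition state is central.

The migrating carbon also changes its charge on the way: the calculation assigns 0.46 e on C9 at the reactant end of the path and 0.13 e on C9 at the transition state. For the carbon it leaves, the values are 0.34 e on C5 at the reactant end of the path and 0.51 e on C5 at the transition state.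

How high is the climb? Convention for the energies: barriers are counted from the minimum at the reactant end of the path; unless something else is named they are given in electronic energy, in the gas phase, at M06-2X/def2-TZVP//B3LYP-D3(BJ)/def2-SVP. Between the two ends the calculation finds a 10.6 kcal/mol reaction energy in electronic energy between the minima at the two ends of the path at M06-2X/def2-TZVP//B3LYP-D3(BJ)/def2-SVP in the gas phase. The step itself carries a barrier of 61.5 kcal/mol in electronic energy above the minimum at the reactant end of the path at M06-2X/def2-TZVP//B3LYP-D3(BJ)/def2-SVP in the gas phase. As to that height, the blind forecast of 52.0 kcal/mol for the barrier in electronic energy above the minimum at the reactant end of the path at M06-2X/def2-TZVP//B3LYP-D3(BJ)/def2-SVP in the gas phase came out 9.5 kcal/mol too low.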